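The hydrogen member: `C[SiH:3](C)[CH2:6][CH:5]=[O:8]>>C[SiH:3](C)[O:8][CH:5]=[CH2:6]`. The oxazol-2-yl member: `C[SiH:3](C)[CH2:6][C:5](c1ncco1)=[O:8]>>C[SiH:3](C)[O:8][C:5](c1ncco1)=[CH2:6]`. The two reactions shown share their class: either one, taken from left to right as drawn, is a 1,3-shift of a silyl group from carbon to oxygen.

One group separates the two members: C5 bears a hydrogen atom in the hydrogen member and an oxazol-2-yl ring in the oxazol-2-yl member, attached through the ring carbon that lies between the ring nitrogen and the ring oxygen. On the left-hand side each reactant is a carbonyl compound, an aldehyde in the hydrogen member and a ketone in the oxazol-2-yl member, with a dimethylsilyl group, its silicon carrying one hydrogen, on the methylene carbon C6 next to the carbonyl carbon C5. On the right-hand side each product is a silyl enol ether, with the silyl group on O8 and C6 as a terminal methylene end. The right-hand side has the Si3-O8 bond, which the left-hand side lacks, and Si3-C6 is gone. C6-C5 rises to a double bond, and C5-O8 drops to a single bond. The varied group stands on C5 on both sides, and C5 is an atom whose bonds change: it lies in C6-C5 and in C5-O8, and its neighbours C6 and O8 are the atoms that Si3 is bonded to on the two sides.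

Reaction energies are ranked with their signs, the more negative being the lower, and not ranked at 1.0 kcal/mol or less apart; for both members the reaction energy is taken between the reactant and the product, each at its lowest located minimum, right-hand side less left-hand side; reactants and products keep the structures optimised at B3LYP-D3(BJ)/def2-SVP, at whichever level their energy is computed; what is compared throughout is the electronic reaction energy in the gas phase. At B3LYP-D3(BJ)/def2-SVP, -9.5 kcal/mol is computed as the reaction energy of the hydrogen member, -8.5 kcal/mol as that of the oxazol-2-yl member: too close to call, the difference being 1.0 kcal/mol. At ωB97M-V/def2-TZVP the reaction energy of the hydrogen member is -11.5 kcal/mol and that of the oxazol-2-yl member -9.5 kcal/mol; the difference comes to 2.0 kcal/mol, and the lower value belongs to the hydrogen member. The oxazol-2-yl member's reaction energy less the hydrogen member's equals the energy of an exchange on paper, in which the oxazol-2-yl member's reaction runs forwards and the hydrogen member's backwards. From B3LYP-D3(BJ)/def2-SVP to ωB97M-V/def2-TZVP, -2.0 kcal/mol is the shift of the hydrogen member's reaction energy and -1.0 kcal/mol that of the oxazol-2-yl member's; the difference was +1.0 kcal/mol and becomes +2.0 kcal/mol: a change of 1.0 kcal/mol. In this class, where 196 pairs of 185 reactions are counted, one reaction energy shifts by 1.6 kcal/mol and a pair's difference by 0.6 kcal/mol (median sizes); in eight pairs out of ten the difference changes by 1.2 kcal/mol at most; of 145 pairs with a lower member at B3LYP-D3(BJ)/def2-SVP, that member is still the lower at ωB97M-V/def2-TZVP in 129, the other one in none, and the call is too close in 16; this pair was itself counted. For a pair of the class that was not counted, take the difference as it stands at B3LYP-D3(BJ)/def2-SVP and use that value at ωB97M-V/def2-TZVP: eight pairs out of ten stay within 1.2 kcal/mol; in 129 of the 145 ranked pairs the lower member stays the same; single reaction energies are shifted at least twice as much, 1.6 kcal/mol against 0.6 kcal/mol in the median; what is measured is the change of level, not the error of either level. Carried over unchanged, this pair's difference would be off by 1.0 kcal/mol, within the 1.2 kcal/mol allowed; and a ranking is possible at ωB97M-V/def2-TZVP (the hydrogen member lower) but not at B3LYP-D3(BJ)/def2-SVP.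

How often such an estimate holds was counted on some computed cases of the class; for further cases it may hold less often.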